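`N#Cc1cccc(/[C:4](=[CH:3]/[CH:1]=[CH2:8])[CH:9]=[CH2:6])c1>>N#Cc1cccc([C:4]2=[CH:9][CH2:6][CH2:8][CH:1]=[CH:3]2)c1`

`O=[N+]([O-])/[C:4](=[CH:3]/[CH:1]=[CH2:8])[CH:9]=[CH2:6]>>O=[N+]([O-])[C:4]1=[CH:9][CH2:6][CH2:8][CH:1]=[CH:3]1`

The pair shown is made of two reactions of a single class: from left to right as drawn, a 6 pi electrocyclic ring closure each time.

Same in both: the 3-cyanophenyl member and the nitro member each have on the left-hand side an open chain of six carbons, running C8, C1, C3, C4, C9, C6, with double bonds at C8-C1, C3-C4 and C9-C6. The right-hand side of each is a six-membered carbon ring with two double bonds in it. The bond the right-hand side has and the left-hand side lacks is C8-C6, a single bond between the two chain ends, both methylene carbons on that side. The rest is a change of bond type, alike for both members. C8-C1 drops to a single bond, C3-C4 drops to a single bond, and C9-C6 drops to a single bond. C1-C3 rises to a double bond, and C4-C9 rises to a double bond. No link between labelled atoms is gone outright.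

The one changed group stands on C4, on both sides: a 3-cyanophenyl group in the 3-cyanophenyl member, attached through a ring carbon, and a nitro group in the nitro member, attached through nitrogen. C4 is an atom whose bonds change, as C3-C4 and C4-C9 both end there. It is neither end of C8-C6. The cyano group stands further off, on the benzene ring, meta to the attachment to C4.

Structures are not part of the comparison: reactants and products are the gas-phase ones in both media; either member's reaction energy is a difference between the reactant and the product, each at its lowest located minimum: right-hand side less left-hand side; the level B3LYP-D3(BJ)/def2-SVP and electronic energy are common to the four reaction energies; lower means further towards the negative; at 1.0 kcal/mol or less apart, two reaction energies are too close to call.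

The 3-cyanophenyl member has a reaction energy of -18.8 kcal/mol in the gas phase, the nitro member one of -21.0 kcal/mol: the nitro member is lower in reaction energy by 2.2 kcal/mol.

The reaction energies in a conductor-like polarizable continuum model of toluene are -18.5 kcal/mol (the 3-cyanophenyl member) and -20.8 kcal/mol (the nitro member), so that the nitro member lies 2.3 kcal/mol lower.

The difference, the nitro member's reaction energy less the 3-cyanophenyl member's, is what a formal exchange would cost or give: the nitro member's reaction forwards together with the 3-cyanophenyl member's backwards.

The shifts from the gas phase to the conductor-like model of toluene are +0.3 kcal/mol (the 3-cyanophenyl member) and +0.2 kcal/mol (the nitro member); with its sign, the difference is -2.2 kcal/mol before and -2.3 kcal/mol after the change, 0.1 kcal/mol apart.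

For this class the count runs over 108 pairs, which draw on 88 reactions: a reaction energy shifts by 0.2 kcal/mol in the median, a difference by 0.1 kcal/mol (sizes only); eight in ten differences change by 0.3 kcal/mol at most; ranking is possible in the gas phase for 81 pairs: in the conductor-like model of toluene the ranking comes out the same in 77, opposite in none, too close to call in 4; that count includes this pair.

If the pair is a new one of this class, the difference in the conductor-like model of toluene can be put equal to the one in the gas phase, a rule that is off by 0.3 kcal/mol or less eight times out of ten; in 77 of the 81 ranked pairs the lower member stays the same; single reaction energies are shifted at least twice as much, 0.2 kcal/mol against 0.1 kcal/mol in the median; what is measured is the change of medium, not the error of the continuum model.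

For this pair the rule is off by 0.1 kcal/mol, a miss within the 0.3 kcal/mol that covers eight pairs in ten; the ranking is the same both times: the nitro member lies lower in the gas phase and in the conductor-like model of toluene.

How often such an estimate holds was counted on some computed cases of the class; for further cases it may hold less often.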